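`C[CH2:9][C@@H:5](N)[CH:2]=O`

An amino group sits on C5, with the aldehyde carbon C2 right next to it on one side and, on the other, the methylene carbon C9, which carries the terminal methyl group: `C[CH2:9][C@@H:5](N)[CH:2]=O>>C/[CH:9]=[CH:5]\N.O=[CH2:2]`. In this step a carbon-hydrogen bond forms, a carbon-carbon bond breaks, a carbon-hydrogen bond breaks and a carbon-carbon single bond becomes a double bond; the steps of its class, steps that start from one molecule, taken from two public data sets and computed anew, all share this pattern of bonds between the same elements. In the steps of one class the same bonds change and the same ones share an atom; the members have at most 10 non-hydrogen atoms. The reactant is a single open-chain amino aldehyde, a four-carbon chain with its stereocentre at C5. C5 holds the amino group, one hydrogen, C2 and C9. C2 holds the doubly bonded oxygen and one hydrogen. C9 holds the methyl group, H9 and a second hydrogen. In labels: C9-H9 breaks and C2-H9 forms, which hands H9 from C9 to C2. C5-C2 breaks, cutting the chain in two. C5-C9 rises to a double bond. At the saddle point the reacting atoms C2, C5, C9 and H9 form a ring of four atoms. Two molecules come out. One is formaldehyde, with H9 as the second hydrogen on C2. The other is an enamine: its new double bond has the amino group and a hydrogen on C5, the methyl group and a hydrogen on C9, with methyl and amino drawn cis across it. The geometries come from B3LYP-D3(BJ)/def2-SVP; the barriers, electronic energies in the gas phase, count from the minimum at the reactant end of the path. At M06-2X/def2-TZVP this step's barrier is 75.5 kcal/mol, at ωB97M-V/def2-TZVP 76.3 kcal/mol: a move by +0.8 kcal/mol. Among the 309 steps of its class computed alike the median move is +0.2 kcal/mol; between -1.6 kcal/mol and +1.3 kcal/mol lie eight of ten: this step lies inside that span. The class's median move is small, +0.2 kcal/mol, so it is the allowance that counts; for a next step computed alike expect the barrier at ωB97M-V/def2-TZVP within 1.8 kcal/mol of its barrier at M06-2X/def2-TZVP plus the class's median: it held in eight of ten or more of these steps. If nothing is added, this step's barrier at M06-2X/def2-TZVP is 0.8 kcal/mol off the one at ωB97M-V/def2-TZVP; with the median added the sum reads 75.7 kcal/mol and misses by 0.6 kcal/mol: within the allowance. The 309 steps counted include this step.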